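What happens between these two molecules, and how high is the barrier of this step? Start with the step as drawn: `[CH:2]#[N+:8][NH-:6].C[C:9](C=O)=[CH2:5]>>C[C@:9]1(C=O)[CH:2]=[N:8][NH:6][CH2:5]1`. As drawn, from left to right, this step is a 1,3-dipolar cycloaddition of a nitrile imine to an alkene.

Look at the groups on and next to the reacting atoms. In `[CH:2]#[N+:8][NH-:6]` three atoms form a chain. C2 is a terminal carbon with one hydrogen, and a triple bond joins it to N8. N8 carries the formal positive charge and has no hydrogen. N6 carries the formal negative charge and one hydrogen, and a single bond joins it to N8. No carbon substituent stands on this chain at either end. In `[CH2:5]=[C:9](C)C=O` the double bond runs between C5 and C9. C5 is a terminal methylene with two hydrogens. C9 carries both substituents of the alkene, a methyl group and a formyl group.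

Two bonds form, and they pair the ends of the two molecules in one particular way: C2 binds C9, the carbon with the substituents, and N6 binds C5, the methylene end. These are the new bonds C2-C9 and N6-C5. C2-N8 drops from a triple to a double bond, and C9-C5 drops to a single bond. N8-N6 is drawn as a single bond on both sides. At the saddle point the reacting atoms C2, N8, N6, C5 and C9 form a ring of five atoms, and the carbonyl of the formyl group is s-trans to the reacting C9-C5 double bond.

The product `C[C@:9]1(C=O)[CH:2]=[N:8][NH:6][CH2:5]1` holds a new ring of three carbons and two nitrogens, and the formal charges are gone. C9 now bears four carbon neighbours and is a stereocentre. C2 keeps its hydrogen, N6 keeps its hydrogen, and C5 keeps its two.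

The geometries come from B3LYP-D3(BJ)/def2-SVP; the barriers, electronic energies in the gas phase, count from the separated molecules. At B3LYP/def2-SVP this step's barrier is 8.9 kcal/mol, at B3LYP-D3(BJ)/def2-SVP 2.7 kcal/mol: a move by -6.2 kcal/mol. The class's own record, 173 steps computed alike: a median move of -6.6 kcal/mol, eight of ten from -7.9 kcal/mol to -5.7 kcal/mol: this step lies inside that span. For a next step of this class computed alike: add the class's median to the barrier at B3LYP/def2-SVP and allow for 1.3 kcal/mol: so near the sum came to the barrier at B3LYP-D3(BJ)/def2-SVP in eight of ten or more of these steps. For this step too the sum came within the allowance: 2.3 kcal/mol, 0.4 kcal/mol from its barrier at B3LYP-D3(BJ)/def2-SVP.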